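`CC(=O)[C:8]1=[CH:1][C:5](=O)[C@@H:3]1[Si](C)(C)C>>CC(=O)/[C:8]([CH:1]=[C:5]=O)=[CH:3]/[Si](C)(C)C`

`COC[C:8]1=[CH:1][C:5](=O)[C@H:3]1[Si](C)(C)C>>COC/[C:8]([CH:1]=[C:5]=O)=[CH:3]/[Si](C)(C)C`

The two reactions drawn here belong to one class: read from left to right, each is an electrocyclic ring opening of a cyclobutenone to a vinylketene.

What stays the same in both reactions is the ring and its silyl carbon. The acetyl member and the methoxymethyl member each start from a four-membered carbocycle holding a ketone carbonyl, one carbon-carbon double bond and a carbon that bears a hydrogen and a trimethylsilyl group. In the labels of the drawing, C5 carries the carbonyl oxygen, C1 carries a hydrogen and is double-bonded to C8, and C3 carries the silyl group and is bonded to both C5 and C8. In both members the single bond C5-C3 breaks, and no new bond forms. In the same step C5-C1 rises to a double bond, C8-C3 rises to a double bond, and C1-C8 drops to a single bond. The one group that is changed stands on C8: an acetyl group in the acetyl member, a methoxymethyl group in the methoxymethyl member. C8 is next to C3, one end of the breaking bond, and stands at neither end of that bond itself. Each product is an open-chain vinylketene, in which C1, C5 and the oxygen make up the ketene unit, attached to C8, and C8 is double-bonded to C3, which keeps its hydrogen and trimethylsilyl group.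

At 1.0 kcal/mol or less a gap counts as too close to call; the geometries come from B3LYP-D3(BJ)/def2-SVP for both levels; the numbers compared are electronic energies in the gas phase; both members' barriers are counted from the reactant at its lowest located minimum. At B3LYP/def2-SVP the barrier is 23.9 kcal/mol for the acetyl member and 22.6 kcal/mol for the methoxymethyl member; the methoxymethyl member's is the lower by 1.3 kcal/mol. The barriers at B3LYP-D3(BJ)/def2-SVP are 23.3 kcal/mol for the acetyl member and 21.7 kcal/mol for the methoxymethyl member; between the two lies a gap of 1.6 kcal/mol, the methoxymethyl member being the lower. With the change of level the acetyl member's barrier moves by -0.6 kcal/mol and the methoxymethyl member's by -0.9 kcal/mol; taken as the methoxymethyl member's barrier less the acetyl member's, the gap is -1.3 kcal/mol at B3LYP/def2-SVP and -1.6 kcal/mol at B3LYP-D3(BJ)/def2-SVP, a move of 0.3 kcal/mol. With 350 pairs of 307 reactions of this class counted, the sizes of the moves have these medians: 0.6 kcal/mol for a barrier, 0.3 kcal/mol for a gap; for eight of ten gaps the move is 0.7 kcal/mol or less; the order that is called at B3LYP/def2-SVP, in 221 pairs, stands at B3LYP-D3(BJ)/def2-SVP in 211, is turned round in none and is too close to call in 10; this pair is one of those counted. Where a further pair of the class comes in, the gap at B3LYP-D3(BJ)/def2-SVP is usually found within 0.7 kcal/mol of the gap at B3LYP/def2-SVP; a barrier by itself moves by 0.6 kcal/mol in the median, at least twice as far as a gap (0.3 kcal/mol); none of these numbers says how accurate either level is. Here the gap moves by 0.3 kcal/mol and so lies within the 0.7 kcal/mol that eight of ten keep; the methoxymethyl member has the lower barrier at B3LYP/def2-SVP and at B3LYP-D3(BJ)/def2-SVP alike: the order holds.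

How often such an estimate holds was counted on some computed cases of the class; for further cases it may hold less often.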